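Let us start with what the board shows: `C/[N+:2]([O-:9])=[CH:6]/C1CC1.COC(=O)OC[C:7]#[CH:4]>>COC(=O)OC[C:7]1=[CH:4][C@H:6](C2CC2)[N:2](C)[O:9]1`. The nitrone `C/[N+:2]([O-:9])=[CH:6]/C1CC1` carries a methyl group on N2 and a cyclopropyl group on C6, and O9 sits on N2 with the formal negative charge. The alkyne `COC(=O)OC[C:7]#[CH:4]` has a hydrogen on C4 and a methylene on C7. Two bonds form, C6-C4 and O9-C7, and a ring of five atoms closes. C6-N2 drops to a single bond, and the triple bond C4-C7 ends up double as drawn.

Now we swap the alkyne for `c1cc(C[C:7]#[CH:4])co1`: the same two alkyne carbons and the same methylene, with a 3-furyl group on that methylene where the other member has the methoxycarbonyloxy group. The change sits one atom beyond the methylene. C7 gains a bond, the methylene beside it gains none, and the varied group hangs on the methylene.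

What should that do to the barrier? The forecaster reasoned that neither group would be conjugated with the triple bond. The forecaster expected the carbonate oxygen to pull electrons from the alkyne by induction. It reasoned that this would make the alkyne a somewhat better partner for the nitrone. The forecaster thought the 3-furyl group would have a small effect on the alkyne. It argued that a polar carbonate might also make a weak electrostatic contact with the nitrogen of the nitrone. The forecaster concluded that the two barriers should be close and that the methoxycarbonyloxy member should have the lower one by a small amount.

The level is ωB97M-V/def2-TZVP//B3LYP-D3(BJ)/def2-SVP in the gas phase, the energies are given in electronic energy and a barrier is counted from the separated molecules, unless something else is named. The blind forecast that the methoxycarbonyloxy member would have the lower barrier holds: the barrier in electronic energy above the separated molecules at ωB97M-V/def2-TZVP//B3LYP-D3(BJ)/def2-SVP in the gas phase for the 3-furyl member, 12.4 kcal/mol, is higher than that for the methoxycarbonyloxy member, 9.9 kcal/mol. On the size of the gap, the blind forecast of 1.0 kcal/mol for the gap by which the methoxycarbonyloxy member would lie below the other, both barriers taken in electronic energy above the separated molecules at ωB97M-V/def2-TZVP//B3LYP-D3(BJ)/def2-SVP in the gas phase, came out 1.5 kcal/mol too small, which counts as a hit. On our board, then, the barrier in electronic energy above the separated molecules at ωB97M-V/def2-TZVP//B3LYP-D3(BJ)/def2-SVP in the gas phase of the 3-furyl member lies 2.5 kcal/mol above that of the methoxycarbonyloxy member.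

Next we look inside the two transition states. By bond order is meant the Wiberg bond order in the IAO basis, at B3LYP-D3(BJ)/def2-SVP. The bond to ask about now is O9-C7, at the alkyne carbon that carries the methylene. Then comes C6-C4, at the terminal carbon. We put the same questions to both members: how far has each forming bond come, and how evenly do the two move? The two members are about the same in the mean share of their change in bond order that the two forming bonds have made, the share of its change in bond order that C6-C4 has made, the share of its change in bond order that O9-C7 has made and the synchronicity, all at the transition state. As for where the saddle point stands on the path, the transition state is early in both members.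

Where does the step end? The reaction energy in electronic energy between the separate, relaxed molecules of the two sides at ωB97M-V/def2-TZVP//B3LYP-D3(BJ)/def2-SVP in the gas phase for the methoxycarbonyloxy member, -52.7 kcal/mol, and that for the 3-furyl member, -52.8 kcal/mol, are about the same.

Another pair of barriers goes on the board. The barrier in electronic energy above the separated molecules at B3LYP-D3(BJ)/def2-SVP in the gas phase for the 3-furyl member, 7.8 kcal/mol, is higher than that for the methoxycarbonyloxy member, 5.3 kcal/mol.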